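`FC(F)(F)[C:3]([CH:7]=[CH2:5])=[CH2:1].CO/[CH:8]=[CH:2]/[N+](=O)[O-]`

The ring of six atoms in which the bonds change runs C1, C3, C7, C5, C8 and C2; four of these carbons come from one molecule and two from the other. The four-carbon partner is the diene `C=CC(=C)C(F)(F)F`, labelled `FC(F)(F)[C:3]([CH:7]=[CH2:5])=[CH2:1]`. C1 and C5 are its two methylene ends, C1 doubly bonded to C3 and C5 doubly bonded to C7, while a single bond joins the inner carbons C3 and C7. C3 bears a trifluoromethyl group and C7 a hydrogen, so the substituent stands next to C1, and C7 lies between that substituted carbon and C5. The two-carbon partner is the alkene `CO/C=C/[N+](=O)[O-]`, labelled `CO/[CH:8]=[CH:2]/[N+](=O)[O-]`. C8 bears a methoxy group and C2 a nitro group, each carbon also has one hydrogen, and the drawing places the two groups on opposite sides of the double bond. In a single step, C5-C8 forms and C1-C2 forms, so the two ends of the diene are tied to the two alkene carbons. In the same step, C8-C2 drops to a single bond, C5-C7 drops to a single bond, C3-C1 drops to a single bond, and C7-C3 rises to a double bond. No bond breaks. The transition state is endo. The product is the cyclohexene `CO[C@@H]1CC=C(C(F)(F)F)C[C@H]1[N+](=O)[O-]`, labelled `CO[C@@H:8]1[CH2:5][CH:7]=[C:3](C(F)(F)F)[CH2:1][C@H:2]1[N+](=O)[O-]`. Its ring double bond lies between C3 and C7, and the trifluoromethyl group remains on C3. C1 and C5 are now ring methylene carbons. The methoxy group remains on C8 and the nitro group on C2; these two neighbouring ring carbons are stereocentres, each drawn with a defined configuration. C1 stands between the nitro-bearing C2 and C3, and the path from the methoxy-bearing C8 to C3 the other way round the ring passes through C5 and C7.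

49 reactions that we have computed ourselves make up a card of this reaction's class: each, as drawn, a Diels-Alder reaction, each with a path that joins its two ends; all of them are computed here along the path that puts the dienophile's carbonyl, cyano or nitro group endo (under the diene, towards its two inner carbons) and places the carbon that bears it 1,3 to the diene's substituted carbon on the new ring, and pair a 2-substituted open-chain diene with an (E)-1,2-disubstituted alkene. At ωB97M-V/def2-TZVP//B3LYP-D3(BJ)/def2-SVP in the gas phase, all energies are electronic; a barrier counts from the separated molecules. The card's barriers have a median of 19.3 kcal/mol; eight of ten lie between 15.5 kcal/mol and 25.4 kcal/mol. As an estimate for a member left out, the median of the others has a mean absolute error of 3.1 kcal/mol; for 37% of the members it lies within two kcal/mol. This reaction's own estimate, made without it, is 19.3 kcal/mol. Computed for this reaction itself, the barrier is 22.1 kcal/mol. Among the card's barriers this one lies inside the span that holds eight of ten. The estimate came out 2.8 kcal/mol too low, a miss about as large as the card's mean error of 3.1 kcal/mol. At the saddle point, for C5-C8 eight of ten of the card's reactions have 2.07 Å to 2.22 Å, the card estimates 2.15 Å, and the calculation gives 2.21 Å; for C1-C2 eight of ten of the card's reactions have 2.24 Å to 2.47 Å, the card estimates 2.33 Å, and the calculation gives 2.23 Å. Judged by how far the bond changes have come, the transition state is early.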